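I start from the drawing: `C1CC12[CH:6]=[CH:9][CH:5]=[CH:4]2.Clc1ccccc1[CH:3]=[O:7]>>Clc1ccccc1[C@H:3]1[C@@H:6]2C3(CC3)[C@@H:4]([CH:5]=[CH:9]2)[O:7]1`. C6 and C4 are the two ends of the diene inside the five-membered ring, and each is bonded to the spiro carbon that carries the cyclopropane ring. C3 is the aldehyde carbon, with the ortho-chlorophenyl ring on it, and O7 is its oxygen. As drawn, from left to right, this step is a hetero-Diels-Alder reaction of a diene with a heterodienophile. Two bonds form, C6-C3 and C4-O7. C3-O7 drops to a single bond. C6-C9 and C5-C4 drop to single bonds, and C9-C5 rises to a double bond. A new six-membered ring closes through C3, C6, C9, C5, C4 and O7. The saddle point on this path is endo.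

Now the questions. How high is that saddle point? In which kind of energy do I quote it? From which zero do I count? I need one convention before any number. I take this one: unless the sentence names something else, read every energy as electronic energy at ωB97M-V/def2-TZVP on geometries from B3LYP-D3(BJ)/def2-SVP in the gas phase and every barrier as measured from the separated molecules. On that footing the calculation gives the saddle point a barrier of 19.1 kcal/mol above the separated molecules, in electronic energy at ωB97M-V/def2-TZVP//B3LYP-D3(BJ)/def2-SVP in the gas phase. That is my anchor.

Now I walk through the kinds of energy, one at a time. With the next term the saddle point carries a barrier of 20.5 kcal/mol above the separated molecules, in electronic energy with zero-point energy at ωB97M-V/def2-TZVP//B3LYP-D3(BJ)/def2-SVP in the gas phase. One term on, I write down a barrier of 19.8 kcal/mol above the separated molecules, in enthalpy at ωB97M-V/def2-TZVP//B3LYP-D3(BJ)/def2-SVP in the gas phase. The free energy of activation is the difference in Gibbs free energy between the transition state and the starting point of the count. In the harmonic treatment the step needs a barrier of 33.8 kcal/mol above the separated molecules, in free energy (harmonic, 1 atm) at ωB97M-V/def2-TZVP//B3LYP-D3(BJ)/def2-SVP in the gas phase. The treatment of low modes is my next choice. I write a barrier of 34.6 kcal/mol above the separated molecules, in free energy (low modes after Grimme, 1 atm) at ωB97M-V/def2-TZVP//B3LYP-D3(BJ)/def2-SVP in the gas phase. Now the standard state. For the harmonic treatment I note a barrier of 31.9 kcal/mol above the separated molecules, in free energy (harmonic, 1 M) at ωB97M-V/def2-TZVP//B3LYP-D3(BJ)/def2-SVP in the gas phase, and for the low-mode treatment a barrier of 32.7 kcal/mol above the separated molecules, in free energy (low modes after Grimme, 1 M) at ωB97M-V/def2-TZVP//B3LYP-D3(BJ)/def2-SVP in the gas phase.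

The zero is the other choice. Every barrier so far counts from the separated molecules. The partners also sit together in a complex at the reactant end of the path, and that minimum is a starting point of its own. From that complex the step has a barrier of 25.5 kcal/mol above the complex of the two partners, in electronic energy at ωB97M-V/def2-TZVP//B3LYP-D3(BJ)/def2-SVP in the gas phase. In free energy I note a barrier of 29.6 kcal/mol above the complex of the two partners, in free energy (harmonic, 1 atm) at ωB97M-V/def2-TZVP//B3LYP-D3(BJ)/def2-SVP in the gas phase. How far apart do the two zeros lie? Counted from the complex of the two partners the barrier in electronic energy at B3LYP-D3(BJ)/def2-SVP in the gas phase is 8.5 kcal/mol higher than counted from the separated molecules. One caution: in a basis of this size each partner borrows the other's basis functions once the two are close, which lowers the complex and the transition state by a few kcal/mol against the separated molecules (basis-set superposition).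

Where does the step lead? The path ends with a -2.1 kcal/mol reaction energy between the minima at the two ends of the path, in electronic energy at ωB97M-V/def2-TZVP//B3LYP-D3(BJ)/def2-SVP in the gas phase. It also shows a 3.5 kcal/mol reaction energy between the minima at the two ends of the path, in electronic energy at B3LYP-D3(BJ)/def2-SVP in the gas phase.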